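The groups on and next to the reacting atoms can be read straight from the drawing of the step: `COC(=O)[C@@:6]12[CH:4]=[CH:10][C@@H:8]([C:1](=O)[O:5]1)[CH:11]=[C:7]2C(C)=O>>COC(=O)[c:6]1[cH:4][cH:10][cH:8][cH:11][c:7]1C(C)=O.O=[C:1]=[O:5]`. The step drawn here, read from left to right, is a retro-Diels-Alder loss of carbon dioxide from the bicyclic adduct of a 2-pyrone and an alkyne. In the reactant `COC(=O)[C@:6]12[CH:4]=[CH:10][C@H:8]([CH:11]=[C:7]1C(C)=O)[C:1](=O)[O:5]2`, C6 is a bridgehead carbon that carries a methyl ester group and is bonded to O5, C4 and C7. Its neighbour C7 carries an acetyl group and is joined by a double bond to C11, which bears one hydrogen. The second bridgehead, C8, bears one hydrogen and is bonded to C1, C10 and C11. C1 is a carbonyl carbon with a single bond to O5, and this pair forms the bridge between C8 and C6. C4 and C10, each with one hydrogen, are joined by a double bond and form a further bridge between the same two carbons. Two bonds break in this step: C8-C1 and C6-O5. O5-C1 rises to a double bond, and the pair leaves with the carbonyl oxygen as carbon dioxide, `O=C=O`. C10-C4 and C11-C7 are drawn double in the reactant, while C8-C10, C8-C11, C4-C6 and C6-C7 are drawn single. In the product `COC(=O)[c:6]1[cH:4][cH:10][cH:8][cH:11][c:7]1C(C)=O`, these bonds belong to a benzene ring, with the methyl ester group on C6 and the acetyl group on the neighbouring C7. As its zero a barrier has the reactant at its lowest located minimum; every structure stays as optimised in the gas phase; a solvent model changes the energy alone; one level serves throughout, B3LYP-D3(BJ)/def2-SVP, and the energies are electronic. This step has a barrier of 13.9 kcal/mol in the gas phase and one of 13.5 kcal/mol in a conductor-like polarizable continuum model of acetonitrile; that makes a shift of -0.4 kcal/mol. With 367 steps of this class counted, the median shift of the barrier is -1.0 kcal/mol; eight of ten lie between -1.8 kcal/mol and -0.2 kcal/mol; this step is one of the counted; it lies within that span. For a further step that belongs to this class, its barrier in the gas phase less 1.0 kcal/mol stands for the one in the conductor-like model of acetonitrile, plus or minus 0.8 kcal/mol, the farthest that the span runs from its median; no error of a continuum model is in that margin, only the spread of the shift; at 0.8 kcal/mol the margin is over half of the median's 1.0 kcal/mol: the rule says which way the barrier shifts rather than how far. On the present step 13.9 kcal/mol less 1.0 kcal/mol comes out at 12.9 kcal/mol; computed in the conductor-like model of acetonitrile, the barrier is 13.5 kcal/mol, and that leaves 0.6 kcal/mol, inside the margin; the barrier in the gas phase, left as it is, lies 0.4 kcal/mol from the value computed in the conductor-like model of acetonitrile: nearer than the rule's estimate.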